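`COC(=O)Oc1ccc(/[C:9](=[N:3]\C)[N:5]=[N+:1]=[N-:8])cc1`

N3-N8 is the one bond that has to be made here, and no bond has to break outright: `COC(=O)Oc1ccc(/[C:9](=[N:3]\C)[N:5]=[N+:1]=[N-:8])cc1>>COC(=O)Oc1ccc(-[c:9]2[n:3](C)[n:8][n:1][n:5]2)cc1`.

Take the left side as drawn. C9 is the carbon that carries the aryl ring. It has a double bond to N3, and N3 carries a methyl group. C9 also has a single bond to N5, and N5 starts the azide chain, which runs N5, N1, N8 with two double bonds as drawn. N1 bears a formal plus charge and N8 a formal minus charge. The aryl ring also carries a methyl carbonate group, on the ring carbon across from the one bonded to C9.

Now count along the chain. N3, C9, N5, N1, N8 make an open run of five atoms, with N3 at one end and N8 at the other. A bond between the two ends of that run closes a five-membered ring, and the right side shows it: one carbon and four nitrogens. N3 then has three neighbours: the methyl carbon, C9 and N8. C9 keeps the aryl ring.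

Written with localised bonds, the product tells the rest. N3-C9 drops to a single bond. C9-N5 gains double-bond character. N5-N1 drops to a single bond. N1-N8, which is written double on both sides though its computed bond order changes, stands next to the new bond: both end on N8. The product carries no formal charges, so the plus on N1 and the minus on N8 are gone.

For a chemist this is an isomerisation. Every atom on the left is still there on the right, with no reagent and no by-product, so the whole job happens inside one molecule. The aryl ring and the methyl carbonate group come through unchanged as drawn.

How high is the barrier to this ring closure?

No structure was relaxed in a solvent: each number there rests on single points at the gas-phase geometries and is set against the gas phase; energies are electronic, at B3LYP-D3(BJ)/def2-SVP, the barrier counted from the minimum at the reactant end of the path; 0.5 kcal/mol or less counts as about the same.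

The calculation gives the closure a barrier of 13.0 kcal/mol in the gas phase.

Acetonitrile lowers the barrier by 0.4 kcal/mol in the conductor-like model and lowers it by 1.1 kcal/mol in SMD: the first counts as about the same as in the gas phase.

Toluene lowers the barrier by 0.2 kcal/mol in the conductor-like model and lowers it by 0.9 kcal/mol in SMD: the first counts as about the same as in the gas phase.

Between the two solvents in the conductor-like model the barrier differs by 0.2 kcal/mol, which counts as about the same.

Charges are IAO charges.

The labelled atoms are C9, the carbon on the aryl ring, N3, the nitrogen with the methyl group, and N5, N1 and N8, the three azide nitrogens counted outward from C9; the bonds that change at them are N3-N8, C9-N5, N3-C9, N1-N8 and, as drawn, N5-N1.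

The labelled atoms bear 0.24 e less charge, whatever its sign, at the transition state than at the reactant end of the path.

Of every 100 steps computed alike whose labelled atoms bear over 0.10 e less charge, signs aside, at the transition state, acetonitrile in the conductor-like model lowers the barrier in 31, leaves it about the same in 36 and raises it in 33: this step is one of the 36 with about the same barrier; in SMD acetonitrile lowers this step's barrier.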